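In `CO[C@H]1[C@H](C=O)[C@@:7]2(C)[N:5]=[N:2][C@@H:9]1[N:3]=[N:6]2>>CO[C@H]1[C@H](C=O)[C:7](C)=[N:5][N:2]=[CH:9]1.[N:3]#[N:6]`, the reacting carbon C7 carries a methyl group and the reacting carbon C9 a hydrogen. Next to C7 stands a ring carbon with a formyl group, and next to C9 a ring carbon with a methoxy group.

The step drawn here, read from left to right, is a retro-Diels-Alder loss of dinitrogen from the bicyclic adduct of an azine and an alkene.

What is the molecule on the left? It is a bicyclic molecule with C7 and C9 as its bridgeheads, joined by three bridges of two atoms each: N5 and N2 with a double bond between them, N3 and N6 with another, and the two substituted carbons. N5 and N6 are bonded to C7, while N2 and N3 are bonded to C9. Any two bridges make a six-membered ring with the bridgeheads.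

What stands on the right? There are two molecules: dinitrogen, made of N3 and N6, and a monocyclic molecule whose six-membered ring runs through C7, N5, N2, C9 and the two substituted carbons.

Which bonds change? Two bonds break, C7-N6 and N3-C9, and no bond forms between atoms that were apart. C7-N5 rises to a double bond, and C9-N2 does as well. N2-N5 drops to a single bond. N6-N3 rises to a triple bond.

All energies are electronic energies in the gas phase; both levels are run on one set of geometries, from B3LYP-D3(BJ)/def2-SVP; each reaction energy is taken between the separate, relaxed molecules of the two sides. From B3LYP-D3(BJ)/def2-SVP to B3LYP-D3(BJ)/def2-TZVP this step's reaction energy goes from -32.2 kcal/mol to -37.6 kcal/mol; that is a shift of -5.4 kcal/mol. Within the class, over 538 counted steps, the shift has a median of -5.9 kcal/mol, eight of ten from -6.4 kcal/mol to -5.3 kcal/mol; this step is among those counted and lies inside that span. For a further step in this class, the class's rule gives that step's reaction energy at B3LYP-D3(BJ)/def2-TZVP as the one at B3LYP-D3(BJ)/def2-SVP less 5.9 kcal/mol; 0.6 kcal/mol is the margin, that span's farthest reach from its median; the margin tells how well the one level can stand in for the other in this class, not how accurate either is. This step by the rule: -32.2 kcal/mol less 5.9 kcal/mol comes to -38.1 kcal/mol, against -37.6 kcal/mol at B3LYP-D3(BJ)/def2-TZVP, a gap of 0.5 kcal/mol, inside the margin.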